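Start with what sits on the reacting atoms in `CC(C)(C)[CH:6]=[N+:8]=[N-:4].C[C:5]#[C:9]C(F)F>>CC(C)(C)[C@@H:6]1[N:8]=[N:4][C:9](C(F)F)=[C:5]1C`. C6 carries a tert-butyl group and one hydrogen, and it is joined to N8, with N4 at the far end of the chain. On the alkyne, C5 carries a methyl group and C9 a difluoromethyl group. So the tert-butyl carbon meets the methyl end of the alkyne, and the terminal nitrogen meets the difluoromethyl end. Two bonds form, C6-C5 and N4-C9, and a ring of five atoms closes in the product. C6-N8 drops to a single bond, and C5-C9 drops to a double bond. The step drawn here, read from left to right, is a 1,3-dipolar cycloaddition of a diazo compound to an alkyne.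

From the drawing alone, one would expect the step to run strongly downhill. The forecaster reasoned that trading two pi bonds for two new single bonds should release a great deal of energy. The forecaster judged that a ring with a saturated carbon holding the tert-butyl group would give back some of that gain. For the climb, the forecaster pictured C6 as the electron-rich end of the dipole. It reasoned that the difluoromethyl group would draw electron density from the alkyne and leave C5 as the electrophilic site. The forecaster judged the dipole weakly activated and the alkyne mildly activated, and it expected those two points to decide the height of the barrier.

Anyone planning to make this ring wants the height of the climb next. What follows is electronic energy at ωB97M-V/def2-TZVP on geometries from B3LYP-D3(BJ)/def2-SVP in the gas phase, with each barrier counted from the complex of the two partners, wherever nothing else is named. The step has to get over a barrier of 19.0 kcal/mol at ωB97M-V/def2-TZVP//B3LYP-D3(BJ)/def2-SVP in the gas phase, in electronic energy, above the complex of the two partners. The blind forecast of 17.0 kcal/mol for the barrier in electronic energy above the complex of the two partners at ωB97M-V/def2-TZVP//B3LYP-D3(BJ)/def2-SVP in the gas phase turned out 2.0 kcal/mol too low, which counts as a hit.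

The saddle point stays the same from here on, and only the method that prices it changes. On the geometries optimised at B3LYP-D3(BJ)/def2-SVP, the saddle point's and those of the minima on both sides, the barrier in electronic energy above the complex of the two partners in the gas phase comes to 18.6 kcal/mol at B3LYP-D3(BJ)/def2-SVP, 17.3 kcal/mol at B3LYP-D3(BJ)/6-31G(d), 16.8 kcal/mol at PBE0-D3(BJ)/def2-TZVP and 19.0 kcal/mol at ωB97M-V/def2-TZVP. Two of those values can be read against the level of the geometries. From B3LYP-D3(BJ)/def2-SVP to B3LYP-D3(BJ)/6-31G(d)//B3LYP-D3(BJ)/def2-SVP the barrier, counted from the complex of the two partners, falls by 1.3 kcal/mol; both barriers are in electronic energy in the gas phase. The other comparison runs the same way. From B3LYP-D3(BJ)/def2-SVP to PBE0-D3(BJ)/def2-TZVP//B3LYP-D3(BJ)/def2-SVP the barrier, counted from the complex of the two partners, falls by 1.8 kcal/mol; both barriers are in electronic energy in the gas phase.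

Where does the step lead once the ring has closed? The calculation gives a reaction energy of -50.1 kcal/mol at B3LYP-D3(BJ)/def2-SVP in the gas phase, in electronic energy, between the minima at the two ends of the path. The path ends with a reaction energy of -54.8 kcal/mol at ωB97M-V/def2-TZVP//B3LYP-D3(BJ)/def2-SVP in the gas phase, in electronic energy, between the minima at the two ends of the path. The blind forecast of -43.0 kcal/mol for the reaction energy in electronic energy between the minima at the two ends of the path at ωB97M-V/def2-TZVP//B3LYP-D3(BJ)/def2-SVP in the gas phase turned out 11.8 kcal/mol too high.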